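Which bonds are made and broken in `C[C:1]([CH3:5])=[CH:8]/[CH:9]=[N:3]/c1ccco1>>C[C:1](=[CH2:5])/[CH:8]=[CH:9]\[NH:3]c1ccco1`, and what barrier does the step carry?

H5-N3 must form and H5-C5 must break. The step drawn here, read from left to right, is a [1,5] sigmatropic shift of hydrogen from a methyl group, cis to the imine carbon and facing the lone pair of nitrogen, to the nitrogen of a 1-azadiene, giving a dienamine.

The reactant is an open chain with a furan ring at its nitrogen end. C1 bears two methyl groups, one of them the carbon C5 that holds H5, and C1 is double-bonded to C8. C8 bears one hydrogen and is joined by a single bond to C9, which also bears one hydrogen. C9 is double-bonded to N3, and N3 carries the furan ring through the ring carbon next to the ring oxygen. Across the C9-N3 double bond, C8 and the furan ring are drawn trans. In the product, C5-C1 rises to a double bond, making C5 a terminal methylene, and C8-C9 rises to a double bond, drawn with C1 and N3 cis. C1-C8 drops to a single bond. C9-N3 drops to a single bond, and N3 now bears the former H5, C9 and the furan ring.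

Both barriers are electronic energies in the gas phase, counted from the reactant at its lowest located minimum, on geometries from B3LYP-D3(BJ)/def2-SVP. This step's barrier reads 32.7 kcal/mol at M06-2X/def2-TZVP and 32.6 kcal/mol at ωB97M-V/def2-TZVP, a move by -0.1 kcal/mol. The median move among 193 steps of its class computed alike is +0.5 kcal/mol; between +0.2 kcal/mol and +0.8 kcal/mol fall eight of ten moves: this step lies under the lower end of that span. Take the barrier at M06-2X/def2-TZVP of a next step computed alike and add the median of its class; the barrier at ωB97M-V/def2-TZVP should lie within 0.3 kcal/mol of that: in the class itself that held for eight of ten or more of the steps. Before anything is added, this step's two barriers stand 0.1 kcal/mol apart; once the median is added the distance is 0.6 kcal/mol (the sum: 33.2 kcal/mol): outside the allowance; on this step the median added makes the miss larger, not smaller. This step is itself among the 193 steps counted.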